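`Clc1ccc(-c2cccc([C:6]3=[CH:2][C:3](=[O:8])[C:5](=[O:10])[O:1]3)c2)cc1`

Exam question: O1-C5 and C5-C3 have to break in `Clc1ccc(-c2cccc([C:6]3=[CH:2][C:3](=[O:8])[C:5](=[O:10])[O:1]3)c2)cc1>>Clc1ccc(-c2cccc([C:6]([CH:2]=[C:3]=[O:8])=[O:1])c2)cc1.[C-:5]#[O+:10]`; which other bonds change, and what does each reacting atom bear on either side of the arrow?

The step drawn here, read from left to right, is a loss of carbon monoxide from a furan-2,3-dione to an alpha-oxoketene.

Answer: both bonds to be broken are single bonds at C5. O1-C5 joins C5 to the ring oxygen, and C5-C3 joins it to the neighbouring ring carbon. No bond forms between atoms that are apart in the reactant, and every other change is a change of bond order.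

The reactant `[O:8]=[C:3]1[CH:2]=[C:6](c2cccc(-c3ccc(Cl)cc3)c2)[O:1][C:5]1=[O:10]` has a five-membered ring made of O1, C5, C3, C2 and C6. C5 bears O10 as a carbonyl oxygen, and C3 bears O8 in the same way, so the ring holds two adjacent carbonyl carbons. C2 bears the one ring hydrogen and is double-bonded to C6. C6 is bonded to O1 and also bears the aryl substituent, a phenyl ring that carries a para-chlorophenyl group meta to C6. This biaryl unit has no bond on the list of changes.

O1-C6 rises to a double bond, C2-C6 drops to a single bond, and C3-C2 rises to a double bond. The ring is gone in `[O:8]=[C:3]=[CH:2][C:6](=[O:1])c1cccc(-c2ccc(Cl)cc2)c1`, an open chain in which C6 is a ketone carbon bearing O1 and the aryl substituent, while C2 keeps its hydrogen and C3 is the central ketene carbon between C2 and O8. C5-O10 rises to a triple bond, and these two atoms depart as `[C-]#[O+]`.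

Both barriers are electronic energies in the gas phase, counted from the reactant at its lowest located minimum, on geometries from B3LYP-D3(BJ)/def2-SVP.

-3.1 kcal/mol: by so much this step's barrier moves from B3LYP-D3(BJ)/def2-SVP, 28.5 kcal/mol, to B3LYP-D3(BJ)/def2-TZVP, 25.4 kcal/mol.

Over 219 steps of the class, computed alike, that change has a median of -3.4 kcal/mol; its middle eight tenths run from -4.3 kcal/mol to -2.9 kcal/mol: this step lies inside that span.

For a next step of this class computed alike: add the class's median to the barrier at B3LYP-D3(BJ)/def2-SVP and allow for 0.9 kcal/mol: so near the sum came to the barrier at B3LYP-D3(BJ)/def2-TZVP in eight of ten or more of these steps.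

For this step too the sum came within the allowance: 25.1 kcal/mol, 0.3 kcal/mol from its barrier at B3LYP-D3(BJ)/def2-TZVP.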